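Start with what sits on the reacting atoms in `C[C:9](=O)[NH2:4].C/[N:7]=[CH:3]\N>>C[N:7]([C@@H:3](N)[C:9](C)=O)[NH2:4]`. C9 carries a methyl group and a carbonyl oxygen, and its third neighbour is the amino nitrogen N4. On the other partner, C3 bears an amino group and a hydrogen and is double-bonded to N7, which carries a methyl group. Comparing the two sides of the drawing, two bonds form, C3-C9 and N7-N4. C9-N4 breaks, and C3-N7 drops to a single bond. The reacting atoms make a ring of four atoms at the transition state.

From these structures one would expect a hard step. The forecaster reasoned that N4 should be a poor leaving group. It thought that C3 should be a weak attacker because its electron density would sit mostly on the nitrogens. The forecaster argued that the ring of four atoms would cost energy, and it expected the two nitrogens of N7-N4 to repel through their lone pairs. For the timing, the forecaster pictured C3 pushing onto C9 as the opening move, with the oxygen on C9 taking up the electron density. It expected C9-N4 to lengthen only after that, and it expected N7-N4 to close last. The forecaster reasoned that the heavy reorganization at C9 would come behind the transition state, and mistakenly took this to mean that the saddle point would be late, whereas change still to come after a saddle point makes it earlier, not later. The forecaster expected a path in two stages.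

Barriers are counted from the complex of the two partners; unless something else is named they are given in electronic energy, in the gas phase, at B3LYP-D3(BJ)/def2-SVP. Bond orders are Wiberg bond orders in the IAO basis.

The three bonds to watch on the way up are C3-C9, N7-N4 and C9-N4. At 25% of the stretch of the path in which the bonds change the electronic energy at B3LYP-D3(BJ)/def2-SVP in the gas phase is 76.7 kcal/mol above the complex of the two partners, with C3-C9 at 1.98 Å (bond order 0.27), N7-N4 at 2.12 Å (0.14), C9-N4 at 1.50 Å (0.91).

Where does the transition state lie? The transition state comes at 40% of the stretch of the path in which the bonds change. The blind forecast that the transition state would be late does not hold: judged by how far the bond changes have come, the transition state is central.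

How high is that saddle point? The calculation gives a barrier of 87.7 kcal/mol in electronic energy above the complex of the two partners at B3LYP-D3(BJ)/def2-SVP in the gas phase. Beside it stands a barrier of 91.0 kcal/mol in electronic energy above the complex of the two partners at ωB97M-V/def2-TZVP//B3LYP-D3(BJ)/def2-SVP in the gas phase. The blind forecast of 50.0 kcal/mol for the barrier in electronic energy above the complex of the two partners at B3LYP-D3(BJ)/def2-SVP in the gas phase came out 37.7 kcal/mol too low.

Do the bonds change together or one after the other? C3-C9 reaches half of its change at 34% of the stretch of the path in which the bonds change, N7-N4 reaches half of its change at 41% of that stretch, and C9-N4 reaches half of its change at 60% of that stretch. As to the sequence, the blind forecast that C3-C9 would change before C9-N4 along the path holds: along the path C3-C9 changes before C9-N4. The forecast that N7-N4 would close last does not hold: N7-N4 reaches half of its change before C9-N4 does. The forecast that the path would run in two stages does not hold: the path has a single stage.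

The bond to look at now is C9-N4, on the far side of the saddle point. At 100% of the stretch of the path in which the bonds change the electronic energy at B3LYP-D3(BJ)/def2-SVP in the gas phase is 42.5 kcal/mol above the complex of the two partners, with C3-C9 at 1.57 Å (bond order 0.90), N7-N4 at 1.42 Å (1.01), C9-N4 at 2.15 Å (0.15).

The point at 100% of that stretch is not the path's end: its energy stands 10.9 kcal/mol above the minimum at the product end of the path. The calculation gives a reaction energy in electronic energy between the minima at the two ends of the path at B3LYP-D3(BJ)/def2-SVP in the gas phase that comes to 31.6 kcal/mol.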